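`O=[C:5]=[CH:6]Br.CCOC[CH:4]=[O:1]`

Two bonds have to be made here, C6-C4 and C5-O1, and none has to be broken outright: C6-C5 drops to a single bond and C4-O1 drops to a single bond. The partners are the ketene `O=[C:5]=[CH:6]Br`, with the bromine on C6, and the aldehyde `CCOC[CH:4]=[O:1]`, whose C4 carries the ethoxymethyl group. The product `CCOC[C@@H:4]1[O:1][C:5](=O)[C@H:6]1Br` holds a ring of four atoms, C4, C6, C5 and O1, with the bromine on C6 and a carbonyl oxygen outside the ring on C5.

What has to be known before anyone quotes a barrier for this step? The drawing names the bonds and says nothing about energy, so a careful reader asks first where the structures behind any number came from. The saddle point and the minima on both sides were optimised at B3LYP-D3(BJ)/def2-SVP in the gas phase. Every other level in this account is a single point on those geometries. Three questions stay open. How high is the barrier at the level of the geometries? What do the other levels give for that same saddle point? And how far apart do those numbers stand?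

What follows is electronic energy at B3LYP-D3(BJ)/def2-SVP in the gas phase wherever nothing else is named, with each barrier counted from the separated molecules. The saddle point carries a barrier of 13.7 kcal/mol in electronic energy above the separated molecules at B3LYP-D3(BJ)/def2-SVP in the gas phase. One level has a basis set in common with the level of the geometries, and the single point there gives a barrier of 20.9 kcal/mol in electronic energy above the separated molecules at B3LYP/def2-SVP//B3LYP-D3(BJ)/def2-SVP in the gas phase. The two remaining levels share a basis set of their own. The first of this pair returns a barrier of 19.1 kcal/mol in electronic energy above the separated molecules at M06-2X/def2-TZVP//B3LYP-D3(BJ)/def2-SVP in the gas phase. The second of the pair returns a barrier of 19.7 kcal/mol in electronic energy above the separated molecules at ωB97X-D/def2-TZVP//B3LYP-D3(BJ)/def2-SVP in the gas phase.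

A sceptic also wants the other end of the step: what separates the two starting molecules from the ring? The calculation finds a reaction energy in electronic energy between the separate, relaxed molecules of the two sides at B3LYP-D3(BJ)/def2-SVP in the gas phase that comes to -39.3 kcal/mol. The single point with the shared basis set yields a reaction energy in electronic energy between the separate, relaxed molecules of the two sides at B3LYP/def2-SVP//B3LYP-D3(BJ)/def2-SVP in the gas phase that comes to -33.3 kcal/mol. From the pair comes, in the same order, a reaction energy in electronic energy between the separate, relaxed molecules of the two sides at M06-2X/def2-TZVP//B3LYP-D3(BJ)/def2-SVP in the gas phase that comes to -37.2 kcal/mol. The second member of the pair supplies a reaction energy in electronic energy between the separate, relaxed molecules of the two sides at ωB97X-D/def2-TZVP//B3LYP-D3(BJ)/def2-SVP in the gas phase that comes to -37.3 kcal/mol.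

That leaves the last question, asked of the barrier alone and level by level: what separates each single point from the level of the geometries? For the level with the shared basis set, in electronic energy in the gas phase, the change from B3LYP-D3(BJ)/def2-SVP to B3LYP/def2-SVP//B3LYP-D3(BJ)/def2-SVP raises the barrier, counted from the separated molecules, by 7.2 kcal/mol. For the first of the pair, in electronic energy in the gas phase, the change from B3LYP-D3(BJ)/def2-SVP to M06-2X/def2-TZVP//B3LYP-D3(BJ)/def2-SVP raises the barrier, counted from the separated molecules, by 5.4 kcal/mol. For the second of the pair, in electronic energy in the gas phase, the change from B3LYP-D3(BJ)/def2-SVP to ωB97X-D/def2-TZVP//B3LYP-D3(BJ)/def2-SVP raises the barrier, counted from the separated molecules, by 6.0 kcal/mol.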